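`C[N+:5]([C-:4](c1ccccc1)[CH:9]=[CH2:6])=[CH2:3]`

Two carbon groups sit on N5 besides C4: a methyl group and the methylene end C3, joined to N5 by a double bond. N5 carries the formal positive charge. Its neighbour C4 carries the formal negative charge and bears a phenyl group and a vinyl group, whose terminal carbon is C6. The reaction as drawn is `C[N+:5]([C-:4](c1ccccc1)[CH:9]=[CH2:6])=[CH2:3]>>C[N:5]1[C:4](c2ccccc2)=[CH:9][CH2:6][CH2:3]1`.

The step drawn here, read from left to right, is a 1,5-electrocyclisation of a C-vinyl azomethine ylide.

Which bonds must change? C3-C6 forms, and it closes a five-membered ring of N5, C4, C9, C6 and C3 in the drawn product. C4-C9 rises to a double bond. N5-C3 drops to a single bond, and C9-C6 drops to a single bond. The methyl group stays on N5 and the phenyl group stays on C4.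

Where do the geometries come from? The saddle point and the minima on both sides were optimised at B3LYP-D3(BJ)/def2-SVP, and each further level here is a single point on those geometries. This leaves two questions open: how high is the barrier to forming C3-C6 at each level, and how far apart do the numbers lie?

Barriers are counted from the reactant at its lowest located minimum; unless something else is named they are given in electronic energy, in the gas phase, at B3LYP-D3(BJ)/def2-SVP. On the optimised geometries, the step has to cross a 10.5 kcal/mol barrier in electronic energy above the reactant at its lowest located minimum at B3LYP-D3(BJ)/def2-SVP in the gas phase.

What do the single points give for that barrier? The first one, with a new basis set, gives a 10.9 kcal/mol barrier in electronic energy above the reactant at its lowest located minimum at B3LYP-D3(BJ)/def2-TZVP//B3LYP-D3(BJ)/def2-SVP in the gas phase. The second one, with a new functional and a new basis set, gives a 10.1 kcal/mol barrier in electronic energy above the reactant at its lowest located minimum at M06-2X/6-31G(d)//B3LYP-D3(BJ)/def2-SVP in the gas phase.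

And what separates the two ends of the step? The level of the geometries gives a reaction energy in electronic energy between the separate, relaxed molecules of the two sides at B3LYP-D3(BJ)/def2-SVP in the gas phase that comes to -38.7 kcal/mol. The first single point gives a reaction energy in electronic energy between the separate, relaxed molecules of the two sides at B3LYP-D3(BJ)/def2-TZVP//B3LYP-D3(BJ)/def2-SVP in the gas phase that comes to -36.3 kcal/mol. The second single point gives a reaction energy in electronic energy between the separate, relaxed molecules of the two sides at M06-2X/6-31G(d)//B3LYP-D3(BJ)/def2-SVP in the gas phase that comes to -46.6 kcal/mol.

How large is each shift of the barrier against the level of the geometries? For the first single point, in electronic energy in the gas phase, the change from B3LYP-D3(BJ)/def2-SVP to B3LYP-D3(BJ)/def2-TZVP//B3LYP-D3(BJ)/def2-SVP moves the barrier, counted from the reactant at its lowest located minimum, by 0.4 kcal/mol, which counts as about the same. For the second single point, in electronic energy in the gas phase, the change from B3LYP-D3(BJ)/def2-SVP to M06-2X/6-31G(d)//B3LYP-D3(BJ)/def2-SVP moves the barrier, counted from the reactant at its lowest located minimum, by 0.4 kcal/mol, which counts as about the same.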